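Question: how high is the barrier of the hydrogen shift `C[CH:7](C=O)[C-:2]=[NH2+:3]>>C/[C:7](C=O)=[CH:2]/[NH2:3]`, and by how much does that number move when the energy is taken at other levels on the same optimised structures?

Two bonds are at stake: C7-H7 breaks and C2-H7 forms. In the reactant `C[CH:7](C=O)[C-:2]=[NH2+:3]` the hydrogen H7 sits on C7, the carbon that also carries a methyl group and the aldehyde group. Its neighbour C2 bears a formal negative charge and is drawn with a double bond to N3, which bears the formal positive charge and two hydrogens. In the product `C/[C:7](C=O)=[CH:2]/[NH2:3]` the former H7 stands on C2, both formal charges are gone, and N3 is a plain amino nitrogen. Along the way N3-C2 drops to a single bond and C7-C2 rises to a double bond. H7 moves between two carbons that are directly joined, so at the saddle point the reacting atoms C7, H7 and C2 form a ring of three atoms.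

The structures tell which atoms move; they do not tell the height of the climb. What does it cost to carry H7 across? What does the energy released between the two ends come to? Does the answer change with the functional and the basis set?

The convention comes before any energy: the level is B3LYP-D3(BJ)/def2-SVP in the gas phase and the energies are given in electronic energy, unless something else is named; a barrier is counted from the minimum at the reactant end of the path.

For the barrier, with the saddle point and the minima on both sides kept as optimised at B3LYP-D3(BJ)/def2-SVP, the barrier in electronic energy above the minimum at the reactant end of the path in the gas phase comes to 25.7 kcal/mol at B3LYP/def2-SVP, 28.0 kcal/mol at M06-2X/def2-TZVP and 26.0 kcal/mol at B3LYP-D3(BJ)/def2-SVP.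

The reaction energies go in the same order of levels. Without the dispersion term the calculation gives a reaction energy of -47.2 kcal/mol in electronic energy between the minima at the two ends of the path at B3LYP/def2-SVP//B3LYP-D3(BJ)/def2-SVP in the gas phase. The level of the geometry itself gives a reaction energy of -47.1 kcal/mol in electronic energy between the minima at the two ends of the path at B3LYP-D3(BJ)/def2-SVP in the gas phase. The other functional with its own basis set gives a reaction energy of -43.6 kcal/mol in electronic energy between the minima at the two ends of the path at M06-2X/def2-TZVP//B3LYP-D3(BJ)/def2-SVP in the gas phase.

Now the shifts of the barrier against the level of the geometry. By the calculation, at B3LYP-D3(BJ)/def2-SVP, in electronic energy, the D3(BJ) dispersion term moves the barrier, counted from the minimum at the reactant end of the path, by 0.3 kcal/mol, which counts as about the same. For the change of functional and basis set, going from B3LYP-D3(BJ)/def2-SVP to M06-2X/def2-TZVP//B3LYP-D3(BJ)/def2-SVP, in electronic energy in the gas phase, raises the barrier, counted from the minimum at the reactant end of the path, by 2.0 kcal/mol.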